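`C[c:1]1[o:6][c:8](=O)[nH][c:2]1C`

If we put a hydroxy group where a methyl group sits on C2, what happens to the barrier of this ring contraction?

Let us draw the two starting rings side by side: `C[c:2]1[nH][c:8](=O)[o:6][c:1]1C` for the methyl member and `C[c:1]1[o:6][c:8](=O)[nH][c:2]1O` for the hydroxy member. Each ring has five atoms: C1, O6, C8, the nitrogen and C2. C8 carries the carbonyl oxygen and stands between O6 and the nitrogen, and C1 carries a methyl group in both members. Here is the methyl member with its labels: `C[c:1]1[o:6][c:8](=O)[nH][c:2]1C>>C[C:1](=[O:6])[C:2]1(C)N[C:8]1=O`. We see C8-C2 form and C8-O6 break. C1-O6 rises to a double bond, and C1-C2 drops to a single bond. The product holds a three-membered ring of C2, the nitrogen and C8.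

The group we are changing stands on C2, and C2 is an atom that gains a bond in this step. That leaves us with some open questions. What does the group do to the barrier? How do the forming bond at C2 and the breaking bond at O6 stand at each transition state? Where does each step end?

We begin with the height, and we need our convention for it: barriers are counted from the minimum at the reactant end of the path; unless something else is named they are given in electronic energy, in the gas phase, at ωB97M-V/def2-TZVP//B3LYP-D3(BJ)/def2-SVP. In the calculation, from the methyl member to the hydroxy member the barrier in electronic energy above the minimum at the reactant end of the path at ωB97M-V/def2-TZVP//B3LYP-D3(BJ)/def2-SVP in the gas phase goes down by 1.8 kcal/mol, from 66.1 kcal/mol to 64.3 kcal/mol.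

Now we look at the two saddle points in turn. The bond orders are of Wiberg's kind, in the IAO basis, at B3LYP-D3(BJ)/def2-SVP. We start from the bond that reaches the substituted atom, C8-C2, and set it beside C8-O6. How do these two bonds stand with the methyl group in place? In the computed structure, at the transition state of the methyl member, C8-O6 is further along than C8-C2. And with the hydroxy group on C2? Here, at the transition state of the hydroxy member, C8-C2 is less advanced than C8-O6.

What about the distances of these two bonds, and how evenly they change? The two members are about the same in the C8-C2 distance, the C8-O6 distance, the mean share of their change in bond order that the two forming and breaking bonds have made and the synchronicity, all at the transition state. Where on the path does each saddle point stand? We find that the transition state is central in both members.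

Next we turn to the far end of the step. For the two products, the reaction energy in electronic energy between the minima at the two ends of the path at ωB97M-V/def2-TZVP//B3LYP-D3(BJ)/def2-SVP in the gas phase for the methyl member, 40.5 kcal/mol, is higher than that for the hydroxy member, 35.9 kcal/mol.

How far does the effect on the barrier hang on the method? The methyl member has a 65.3 kcal/mol barrier in electronic energy above the minimum at the reactant end of the path at B3LYP-D3(BJ)/def2-SVP in the gas phase for the methyl member. The hydroxy member has a 62.8 kcal/mol barrier in electronic energy above the minimum at the reactant end of the path at B3LYP-D3(BJ)/def2-SVP in the gas phase for the hydroxy member.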